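In `CC(=O)[N-:2][N+:5](C)=[CH2:7].COC(=O)O[CH:4]=[CH2:1]>>COC(=O)O[C@H:4]1[N:2](C(C)=O)[N:5](C)[CH2:7][CH2:1]1` the bonds to be made are C7-C1 and N2-C4, while C7-N5 drops to a single bond and C1-C4 drops to a single bond.

The step drawn here, read from left to right, is a 1,3-dipolar cycloaddition of an azomethine imine to an alkene.

In the azomethine imine, C7 is a methylene carbon joined by a double bond to N5. N5 carries the formal positive charge and a methyl group, and a single bond links it to N2. N2 carries the formal negative charge and an acetyl group. The two carbons of the alkene are substituted differently: C1 is a terminal methylene carbon, and C4 bears one hydrogen and the oxygen of a methoxycarbonyloxy group. What is new in the product is a saturated five-membered ring of N2, N5, C7, C1 and C4, with both formal charges gone. Each ring nitrogen now has three single bonds, C7 and C1 are linked methylene carbons, and C4 is a stereocentre bearing one hydrogen and the oxygen of the methoxycarbonyloxy group.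

The geometries come from B3LYP-D3(BJ)/def2-SVP; the barriers, electronic energies in the gas phase, count from the separated molecules. 13.7 kcal/mol at B3LYP/def2-SVP, 3.8 kcal/mol at B3LYP-D3(BJ)/def2-SVP: this step's barrier moves by -9.9 kcal/mol between the two. The class's own record, 97 steps computed alike: a median move of -9.5 kcal/mol, eight of ten from -10.3 kcal/mol to -8.2 kcal/mol: this step lies inside that span. For a next step of this class computed alike, add the class's median to its barrier at B3LYP/def2-SVP and allow 1.3 kcal/mol either way for the barrier at B3LYP-D3(BJ)/def2-SVP: in the class itself that held for eight of ten or more of the steps. Left as it stands, this step's 13.7 kcal/mol at B3LYP/def2-SVP lies 9.9 kcal/mol from its barrier at B3LYP-D3(BJ)/def2-SVP; the sum with the median, 4.2 kcal/mol, is 0.4 kcal/mol off, within the allowance. This step is itself among the 97 steps counted.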